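`C=C[N:7]=[N+:4]=[N-:6].C[C:2]#[C:3]C(F)F`

The question is what changes in the cycloaddition of an azide with an internal alkyne when the group on C3 is difluoromethyl in one member and (methoxycarbonyl)methyl in the other.

The reaction as drawn for the difluoromethyl member is `C=C[N:7]=[N+:4]=[N-:6].C[C:2]#[C:3]C(F)F>>C=C[n:7]1[n:4][n:6][c:2](C)[c:3]1C(F)F`. The azide `C=C[N:7]=[N+:4]=[N-:6]` is common to both members. It carries a vinyl group on N7, and N6 is its terminal nitrogen. The alkyne `C[C:2]#[C:3]C(F)F` has a methyl group on C2 and the difluoromethyl group on C3. In the other alkyne, `C[C:2]#[C:3]CC(=O)OC`, the methyl group stays on C2, and C3 bears the (methoxycarbonyl)methyl group. The two new bonds are N7-C3 and N6-C2. The product `C=C[n:7]1[n:4][n:6][c:2](C)[c:3]1C(F)F` has a five-membered triazole ring, and the other member ends in `C=C[n:7]1[n:4][n:6][c:2](C)[c:3]1CC(=O)OC`. The varied group stands directly on C3, an atom that gains a bond. Both groups are joined to C3 through a saturated carbon. In the difluoromethyl group the fluorines sit on that carbon, while in the other group a methylene separates the ester from the alkyne.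

The forecaster reasoned that the two fluorines would draw electron density from C3 by induction. It expected this to pull down the accepting orbital of the alkyne and to polarize the triple bond. The forecaster judged that the methylene would insulate the ester group from the triple bond. The forecaster assumed that neither group would conjugate with the triple bond, and it expected the difluoromethyl member to have the lower barrier by a small margin.

Unless the sentence names something else, read every energy as electronic energy at ωB97M-V/def2-TZVP on geometries from B3LYP-D3(BJ)/def2-SVP in the gas phase and every barrier as measured from the complex of the two partners. The blind forecast that the difluoromethyl member would have the lower barrier holds: the barrier in electronic energy above the complex of the two partners at ωB97M-V/def2-TZVP//B3LYP-D3(BJ)/def2-SVP in the gas phase for the (methoxycarbonyl)methyl member, 25.9 kcal/mol, is higher than that for the difluoromethyl member, 23.6 kcal/mol. In the calculation, the barrier in electronic energy above the complex of the two partners at ωB97M-V/def2-TZVP//B3LYP-D3(BJ)/def2-SVP in the gas phase of the difluoromethyl member lies 2.3 kcal/mol below that of the (methoxycarbonyl)methyl member. As for the size of that gap, the blind forecast of 1.5 kcal/mol for the gap by which the difluoromethyl member would lie below the other, both barriers taken in electronic energy above the complex of the two partners at ωB97M-V/def2-TZVP//B3LYP-D3(BJ)/def2-SVP in the gas phase, came out 0.8 kcal/mol too small, which counts as a hit.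

Next come the two transition states. Charges are IAO charges and bond orders are Wiberg bond orders in the IAO basis, at B3LYP-D3(BJ)/def2-SVP. The bond to ask about at the changed carbon is N7-C3, and its partner at the other alkyne carbon is N6-C2. At the transition state of the difluoromethyl member, N6-C2 and N7-C3 are about equally far along. Likewise, at the transition state of the (methoxycarbonyl)methyl member, N6-C2 and N7-C3 are about equally far along. On the position along the path, the transition state is early in both members. The two members are about the same in the share of its change in bond order that N7-C3 has made, the share of its change in bond order that N6-C2 has made and the charge on N6, all at the transition state.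

What remains to compare is the charge on the reacting atoms, beginning with the carbon that bears the varied group. The charge on C3 at the transition state of the (methoxycarbonyl)methyl member, -0.02 e, is more positive than that at the transition state of the difluoromethyl member, -0.08 e. The next atom is C2, which carries the methyl group in both members. The charge on C2 at the transition state of the (methoxycarbonyl)methyl member, -0.03 e, is more negative than that at the transition state of the difluoromethyl member, 0.00 e. On the azide side, the atom bonded to the vinyl group appears as N7 with a charge of -0.17 e at the transition state of the difluoromethyl member. The other member has N7 with a charge of -0.19 e at the transition state of the (methoxycarbonyl)methyl member.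

Where does the step end? The reaction energy in electronic energy between the minima at the two ends of the path at ωB97M-V/def2-TZVP//B3LYP-D3(BJ)/def2-SVP in the gas phase for the (methoxycarbonyl)methyl member, -65.8 kcal/mol, and that for the difluoromethyl member, -66.3 kcal/mol, are about the same.

One further pair of barriers remains for comparison. The difluoromethyl member has a 19.0 kcal/mol barrier in electronic energy above the complex of the two partners at B3LYP-D3(BJ)/def2-SVP in the gas phase for the difluoromethyl member. Beside it stands a 21.2 kcal/mol barrier in electronic energy above the complex of the two partners at B3LYP-D3(BJ)/def2-SVP in the gas phase for the (methoxycarbonyl)methyl member.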